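`C[c:9]1[n:1][cH:4][cH:7][n:3][n:10]1.CS[C:8](C)=[CH2:5]`

C9 of `C[c:9]1[n:1][cH:4][cH:7][n:3][n:10]1` carries a methyl group and stands between the nitrogen atoms N1 and N10, while C4 and C7 each carry one hydrogen and N3 is bonded to both C7 and N10. Two routes around this six-membered ring join C9 to C7: one through N1 and C4, the other through N10 and N3. In `CS[C:8](C)=[CH2:5]`, C5 is a methylene end with two hydrogens, and its double-bond neighbour C8 carries a methyl group and a methylthio group.

The reaction as drawn is `C[c:9]1[n:1][cH:4][cH:7][n:3][n:10]1.CS[C:8](C)=[CH2:5]>>CS[C@@:8]1(C)[C@@H:7]2[CH:4]=[N:1][C@@:9](C)([N:10]=[N:3]2)[CH2:5]1`. Reading the two sides against each other, C5 is bonded to C9 in the product and C8 to C7, so two bonds form, C9-C5 and C7-C8, and no bond of either reactant breaks. The methyl-bearing ring carbon therefore takes the methylene end, and the ring carbon with a hydrogen takes the alkene carbon with the methylthio group. Every atom of both reactants remains in the product.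

In `CS[C@@:8]1(C)[C@@H:7]2[CH:4]=[N:1][C@@:9](C)([N:10]=[N:3]2)[CH2:5]1`, C9 and C7 are bridgeheads, each with four single-bonded neighbours: C9 holds its methyl group, N1, N10 and C5, and C7 holds its hydrogen, C4, N3 and C8. Three bridges of two atoms each span these bridgeheads: N1 and C4, N10 and N3, C5 and C8. The bridge through N1 and C4 holds a carbon-nitrogen double bond, the bridge through N10 and N3 holds a nitrogen-nitrogen double bond, and the bridge through C5 and C8 is a saturated link on which C8 keeps its methyl and methylthio groups. C7, C8 and C9 are stereocentres with a defined configuration in the product as drawn.

Energies are electronic, at B3LYP-D3(BJ)/def2-SVP; the barrier is counted from the complex of the two partners; each number in a solvent rests on single points at the gas-phase geometries and is set against the gas phase; 0.5 kcal/mol or less counts as about the same. The calculation gives a barrier of 27.3 kcal/mol in the gas phase. The conductor-like model lowers the barrier by 1.1 kcal/mol in acetonitrile and lowers it by 0.5 kcal/mol in toluene: the second counts as about the same as in the gas phase. SMD lowers the barrier by 0.8 kcal/mol in acetonitrile and raises it by 0.2 kcal/mol in toluene: the second counts as about the same as in the gas phase. For toluene SMD leaves the barrier 0.7 kcal/mol above the conductor-like model's, the larger of the two gaps between the models. Charges are IAO charges. The labelled atoms are the triazine ring atoms C9, N1, C4, C7, N3 and N10 and the alkene carbons C5 and C8: C9-C5 and C7-C8 form, N10-N3 and N1-C4 each rise to a double bond, and C9-N10, N3-C7, C9-N1, C4-C7 and C5-C8 each drop to a single bond. The labelled atoms bear about as much charge, whatever its sign, at the transition state as at the reactant end of the path. Take 100 steps computed alike whose labelled atoms bear about as much charge, signs aside, at the transition state: acetonitrile in the conductor-like model lowers the barrier in 51 of them, leaves it about the same in 33 and raises it in 16; this step is among the 51 with the lower barrier; in SMD acetonitrile lowers this step's barrier.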